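In the reaction `COC(=O)[CH-:5][N+:9](=O)[O-].C[C:6](C)=[CH:3][CH:7]=[O:1]>>COC(=O)[C@@H:5]([N+:9](=O)[O-])[C:6](C)(C)/[CH:3]=[CH:7]\[O-:1]`, the reacting carbon C5 carries an ester group, a nitro group and one hydrogen, and it bears the formal negative charge on the left. Its partner C6 carries two methyl groups and is doubly bonded to C3, which is joined to the carbonyl carbon C7. On the right, C5-C6 is a new bond, C6-C3 drops to a single bond, C3-C7 rises to a double bond, C7-O1 drops to a single bond, and the formal negative charge stands on O1.

The step drawn here, read from left to right, is a conjugate addition to an unsaturated carbonyl compound.

How high is the saddle point on the way to C5-C6? Which kind of energy is being quoted, and from which starting point is it counted? How far do those two choices move the figure?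

What follows is electronic energy at ωB97M-V/def2-TZVP on geometries from B3LYP-D3(BJ)/ma-def2-SVP (with p functions on hydrogen) in a conductor-like polarizable continuum model of dimethyl sulfoxide wherever nothing else is named, with each barrier counted from the separated molecules; the geometries were optimised in that medium too. On that footing the step has a barrier of 12.8 kcal/mol in electronic energy above the separated molecules at ωB97M-V/def2-TZVP//B3LYP-D3(BJ)/ma-def2-SVP (with p functions on hydrogen) in a conductor-like polarizable continuum model of dimethyl sulfoxide. Zero-point energy comes in next, and the calculation gives a barrier of 14.4 kcal/mol in electronic energy with zero-point energy above the separated molecules at ωB97M-V/def2-TZVP//B3LYP-D3(BJ)/ma-def2-SVP (with p functions on hydrogen) in a conductor-like polarizable continuum model of dimethyl sulfoxide. Enthalpy brings a barrier of 13.8 kcal/mol in enthalpy above the separated molecules at ωB97M-V/def2-TZVP//B3LYP-D3(BJ)/ma-def2-SVP (with p functions on hydrogen) in a conductor-like polarizable continuum model of dimethyl sulfoxide. For free energy the step has a barrier of 28.1 kcal/mol in free energy (harmonic, 1 atm) above the separated molecules at ωB97M-V/def2-TZVP//B3LYP-D3(BJ)/ma-def2-SVP (with p functions on hydrogen) in a conductor-like polarizable continuum model of dimethyl sulfoxide. With the low modes treated after Grimme, the computed value is a barrier of 28.8 kcal/mol in free energy (low modes after Grimme, 1 atm) above the separated molecules at ωB97M-V/def2-TZVP//B3LYP-D3(BJ)/ma-def2-SVP (with p functions on hydrogen) in a conductor-like polarizable continuum model of dimethyl sulfoxide.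

The standard state of a dissolved species is the reference concentration or pressure to which its free energy is referred. On the molar standard state, the harmonic treatment carries a barrier of 26.2 kcal/mol in free energy (harmonic, 1 M) above the separated molecules at ωB97M-V/def2-TZVP//B3LYP-D3(BJ)/ma-def2-SVP (with p functions on hydrogen) in a conductor-like polarizable continuum model of dimethyl sulfoxide. The Grimme treatment on that state carries a barrier of 26.9 kcal/mol in free energy (low modes after Grimme, 1 M) above the separated molecules at ωB97M-V/def2-TZVP//B3LYP-D3(BJ)/ma-def2-SVP (with p functions on hydrogen) in a conductor-like polarizable continuum model of dimethyl sulfoxide.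

All of these values start from the separated molecules. The two partners also form a complex at the reactant end of the path, and that minimum is a second zero. Counted from it, the calculation returns a barrier of 16.7 kcal/mol in electronic energy above the complex of the two partners at ωB97M-V/def2-TZVP//B3LYP-D3(BJ)/ma-def2-SVP (with p functions on hydrogen) in a conductor-like polarizable continuum model of dimethyl sulfoxide. The free-energy counterpart is a barrier of 19.5 kcal/mol in free energy (low modes after Grimme, 1 M) above the complex of the two partners at ωB97M-V/def2-TZVP//B3LYP-D3(BJ)/ma-def2-SVP (with p functions on hydrogen) in a conductor-like polarizable continuum model of dimethyl sulfoxide.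

How far apart do the two zeros lie? Counted from the complex of the two partners the barrier in electronic energy at B3LYP-D3(BJ)/ma-def2-SVP (with p functions on hydrogen) in a conductor-like polarizable continuum model of dimethyl sulfoxide is 3.3 kcal/mol higher than counted from the separated molecules. One caution: in a basis of this size each partner borrows the other's basis functions once the two are close, which lowers the complex and the transition state by a few kcal/mol against the separated molecules (basis-set superposition).

Where does the step lead? The step has a 6.6 kcal/mol reaction energy in electronic energy between the minima at the two ends of the path at ωB97M-V/def2-TZVP//B3LYP-D3(BJ)/ma-def2-SVP (with p functions on hydrogen) in a conductor-like polarizable continuum model of dimethyl sulfoxide. It also has a 12.4 kcal/mol reaction energy in electronic energy between the minima at the two ends of the path at B3LYP-D3(BJ)/ma-def2-SVP (with p functions on hydrogen) in a conductor-like polarizable continuum model of dimethyl sulfoxide.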